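Propyl member: `CCC[C:10]1=[C:9](C#N)[C:2](=[O:4])[C:7](=[O:8])[O:6]1>>CCC[C:10]([C:9](C#N)=[C:2]=[O:4])=[O:6].[C-:7]#[O+:8]`

3-cyanophenyl member: `N#Cc1cccc([C:10]2=[C:9](C#N)[C:2](=[O:4])[C:7](=[O:8])[O:6]2)c1>>N#Cc1cccc([C:10]([C:9](C#N)=[C:2]=[O:4])=[O:6])c1.[C-:7]#[O+:8]`

The pair shown is made of two reactions of a single class: each time, from left to right as drawn, a loss of carbon monoxide from a furan-2,3-dione to an alpha-oxoketene.

The single change between the two structures is the group on C10: a propyl group in the propyl member, a 3-cyanophenyl group in the 3-cyanophenyl member. On the left-hand side of each reaction stands one molecule, a furan-2,3-dione: a five-membered ring of O6, C7, C2, C9 and C10, with carbonyl oxygen O8 on C7, carbonyl oxygen O4 on C2, a cyano group on C9, and a double bond between C9 and C10. On the right-hand side stand two molecules: carbon monoxide, made of C7 and O8, and an open-chain alpha-oxoketene, in which C10 carries O6 as a ketone oxygen and C9 carries the ketene carbon C2 with its O4. Two bonds break, O6-C7 and C7-C2, and the ring is gone. The right-hand side has no bond between a new pair of atoms. Four bonds are drawn differently: O6-C10 rises to a double bond, C2-C9 rises to a double bond, C9-C10 drops to a single bond, and C7-O8 rises to a triple bond. On both sides the changed group is bonded directly to C10, an atom in two of those bonds, O6-C10 and C9-C10. In the 3-cyanophenyl member, the group's own cyano group stands further off, meta to the ring carbon bonded to C10.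

Either member's reaction energy is a difference between the separate, relaxed molecules of the two sides: right-hand side less left-hand side; which member has the lower, that is the more negative, reaction energy is said only for differences above 1.0 kcal/mol; neither kind of energy has structures of its own: structures and harmonic frequencies are those of B3LYP-D3(BJ)/def2-SVP; the level B3LYP-D3(BJ)/def2-SVP and the gas phase are common to the four reaction energies; the conditions behind a free energy are an ideal gas at 1 atm for each molecule, and 298.15 K; two product molecules have more free motion than the one reactant had, and only the free energy counts that gain of entropy.

The reaction energies in electronic energy are 23.2 kcal/mol (the propyl member) and 25.6 kcal/mol (the 3-cyanophenyl member); the difference comes to 2.4 kcal/mol, and the lower value belongs to the propyl member.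

Taken in free energy, the reaction energy is 7.8 kcal/mol in the propyl member's case and 9.8 kcal/mol in the 3-cyanophenyl member's, so that the propyl member lies 2.0 kcal/mol lower.

On paper, the 3-cyanophenyl member's reaction forwards and the propyl member's backwards add up to an exchange, whose energy is the 3-cyanophenyl member's reaction energy less the propyl member's.

The propyl member's reaction energy shifts by -15.4 kcal/mol between electronic energy and free energy; the 3-cyanophenyl member's shifts by -15.8 kcal/mol: the difference goes from +2.4 kcal/mol to +2.0 kcal/mol, a change of 0.4 kcal/mol.

In this class, where 387 pairs of 281 reactions are counted, a pair's difference changes by a median of 0.3 kcal/mol, against 15.7 kcal/mol for a reaction energy alone, both as sizes; in eight pairs out of ten the change is 0.6 kcal/mol or less; a lower member can be named in electronic energy in 227 pairs: in free energy the same member is lower in 219, the other in none, and the call is too close in 8; the pairs counted for the class include this pair.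

On a further pair from this class, the difference in electronic energy serves as the estimate in free energy, to within 0.6 kcal/mol eight times out of ten; the ranking is kept in 219 of 227 ranked pairs; one reaction energy alone shifts by 15.7 kcal/mol in the median, at least double the 0.3 kcal/mol of a difference; the counts compare one setting with the other and give no verdict on the harmonic treatment.

Carried over unchanged, this pair's difference would be off by 0.4 kcal/mol, within the 0.6 kcal/mol allowed; the ranking is the same both times: the propyl member lies lower in electronic energy and in free energy.

How often such an estimate holds was counted on some computed cases of the class; for further cases it may hold less often.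

With the geometries unchanged, a better level, ωB97M-V/def2-TZVP, gives electronic reaction energies of +15.4 kcal/mol for the propyl member and +15.9 kcal/mol for the 3-cyanophenyl member. By those values the two reaction energies are too close to rank. In free energy, by the same corrections as above, they become 0.0 kcal/mol for the propyl member and +0.1 kcal/mol for the 3-cyanophenyl member, so there the two reaction energies are too close to rank.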